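`[F:8][C:4][F:1].CC(C)(c1ccc(C#N)cc1)[C:3]#[CH:5]`

The bonds to be made are C4-C5 and C4-C3, in the step `[F:8][C:4][F:1].CC(C)(c1ccc(C#N)cc1)[C:3]#[CH:5]>>CC(C)(c1ccc(C#N)cc1)[C:3]1=[CH:5][C@@:4]1([F:8])[F:1]`. As drawn, from left to right, this step is an addition of a singlet carbene to an alkyne (a cyclopropene forms). The drawing shows no bond that breaks. On the left stands the carbene carbon C4, which carries F8 and F1 and has no other neighbour. Its partner is a terminal alkyne: C5 carries hydrogen, and C3 is joined to a quaternary carbon that holds two methyl groups and a benzene ring with a cyano group. The link between C5 and C3 is drawn as a triple bond on the left and as a double bond on the right. Both fluorine atoms remain on C4 in the product as drawn. The product holds a three-membered ring, and the cyano group and the two methyl groups take no part in the drawn change.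

A saddle point separates the two sides. Its structure, like the minima on both sides, was optimised at B3LYP-D3(BJ)/def2-SVP, and every other level named below is a single point on those structures. How high does the saddle point lie above the separated molecules? How far does that number differ from one level to another? What reaction energy does each level give? The level is B3LYP-D3(BJ)/def2-SVP in the gas phase and the energies are given in electronic energy, unless something else is named; a barrier is counted from the separated molecules.

Three further levels stand beside the geometry's own. The first of them keeps the functional of the geometry and replaces the basis set. Going from B3LYP-D3(BJ)/def2-SVP to B3LYP-D3(BJ)/def2-TZVP//B3LYP-D3(BJ)/def2-SVP, in electronic energy in the gas phase, raises the barrier, counted from the separated molecules, by 3.5 kcal/mol. The other two keep that new basis set and replace the functional as well. Next in line, going from B3LYP-D3(BJ)/def2-SVP to M06-2X/def2-TZVP//B3LYP-D3(BJ)/def2-SVP, in electronic energy in the gas phase, raises the barrier, counted from the separated molecules, by 5.7 kcal/mol. For the remaining level, going from B3LYP-D3(BJ)/def2-SVP to ωB97X-D/def2-TZVP//B3LYP-D3(BJ)/def2-SVP, in electronic energy in the gas phase, raises the barrier, counted from the separated molecules, by 6.9 kcal/mol.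

The barriers themselves come next, in the same order of levels. Keeping the structures of the saddle point and of the minima on both sides as B3LYP-D3(BJ)/def2-SVP gave them, the barrier in electronic energy above the separated molecules in the gas phase is 3.7 kcal/mol at B3LYP-D3(BJ)/def2-SVP, 7.2 kcal/mol at B3LYP-D3(BJ)/def2-TZVP, 9.4 kcal/mol at M06-2X/def2-TZVP and 10.6 kcal/mol at ωB97X-D/def2-TZVP.

Now the reaction energies, with the separated carbene and alkyne on one side and the ring product on the other. The calculation finds a reaction energy in electronic energy between the separate, relaxed molecules of the two sides at B3LYP-D3(BJ)/def2-SVP in the gas phase that comes to -58.6 kcal/mol. Replacing the basis set leads to a reaction energy in electronic energy between the separate, relaxed molecules of the two sides at B3LYP-D3(BJ)/def2-TZVP//B3LYP-D3(BJ)/def2-SVP in the gas phase that comes to -50.0 kcal/mol. The next entry is a reaction energy in electronic energy between the separate, relaxed molecules of the two sides at M06-2X/def2-TZVP//B3LYP-D3(BJ)/def2-SVP in the gas phase that comes to -54.2 kcal/mol. The series closes with a reaction energy in electronic energy between the separate, relaxed molecules of the two sides at ωB97X-D/def2-TZVP//B3LYP-D3(BJ)/def2-SVP in the gas phase that comes to -53.1 kcal/mol.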